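`O=[C:2]([CH:9]=[N+:7]=[N-:5])[CH2:3]CF`

The bonds C3-C9, C3-C2 and C9-N7 are the ones to be made and broken in `O=[C:2]([CH:9]=[N+:7]=[N-:5])[CH2:3]CF>>[N:5]#[N:7].O=[C:2]=[CH:9][CH2:3]CF`.

The step drawn here, read from left to right, is a Wolff rearrangement.

The reactant side holds one molecule, the diazo ketone `[N-:5]=[N+:7]=[CH:9][C:2](=O)[CH2:3]CF`. Its carbonyl carbon C2 is bonded to C9, the carbon of the diazo group, and to the methylene carbon C3. C9 bears one hydrogen and is doubly bonded to N7, which carries a formal positive charge; the terminal N5 carries a formal negative charge. The product side holds two molecules, dinitrogen `[N:5]#[N:7]` and the ketene `O=[C:2]=[CH:9][CH2:3]CF`. C3-C9 is the new bond, while C3-C2 and C9-N7 are gone. C3, with its fluoromethyl substituent, is bonded to C2 on the reactant side and to C9 on the product side. C2-C9 rises to a double bond in the ketene. N7-N5, drawn as a double bond in the diazo group, is the triple bond of dinitrogen on the product side.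

Throughout this class one molecule becomes two; geometries, harmonic frequencies and energies are all computed at B3LYP-D3(BJ)/def2-SVP in the gas phase; the two reaction energies told here are taken between the separate, relaxed molecules of the two sides, as the product side's energy less the reactant side's; each species counts as an ideal gas at 1 atm, 298.15 K. The electronic reaction energy of this step, -21.6 kcal/mol, becomes -34.3 kcal/mol in free energy: the correction amounts to -12.7 kcal/mol. The entropy term alone comes to -10.8 kcal/mol: two molecules move and turn freely where one did, and what was vibration is now free motion; the rest of the correction, -1.9 kcal/mol, is zero-point energy and thermal enthalpy. For the 8,144 computed steps of whatever class in which one molecule becomes two, the largest with 24 non-hydrogen atoms, the middle one of the corrections is -15.1 kcal/mol; four in five stay between -17.1 kcal/mol and -13.3 kcal/mol; where no class is known, take 15.1 kcal/mol off the electronic reaction energy and keep a margin of 2.0 kcal/mol. The margin is too narrow for some kinds of splitting, though, which take off about 18 kcal/mol. Within the class, over 110 counted steps, the correction has its median at -12.7 kcal/mol; -13.3 kcal/mol to -12.1 kcal/mol holds four of five; the step told here stands inside that range. The finer rule puts the reaction energy in free energy of a further step of the class at its electronic reaction energy less 12.7 kcal/mol, margin 0.6 kcal/mol, as far as that range reaches from the median; the two margins come from how far the corrections scatter; the error of the level itself is in neither. Worked on this step, the rule by the count of molecules gives -36.7 kcal/mol; computed: -34.3 kcal/mol; 2.4 kcal/mol apart, outside the count's margin of 2.0 kcal/mol. The class's rule on this step: -21.6 kcal/mol less 12.7 kcal/mol gives -34.3 kcal/mol, which is the computed value to the tenth; here the class's rule comes nearer. B3LYP-D3(BJ)/def2-SVP puts this step's electronic reaction energy too high: on the same geometries ωB97M-V/def2-TZVP gives -33.5 kcal/mol.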